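Start with the groups on the reacting atoms, as drawn: `CC(=O)N/[CH:1]=[CH:4]/[O:6][CH2:9]/[CH:8]=[CH:2]/C>>CC(=O)N[C@H:1]([C@H:2](C)[CH:8]=[CH2:9])[CH:4]=[O:6]`. An acetamido nitrogen sits on C1, which is double-bonded to C4, and C4 carries the ether oxygen O6. O6 is tied to the methylene carbon C9, C9 is tied to C8, and C8 is double-bonded to C2, which bears a methyl group. Reading across the arrow, C1-C2 forms and O6-C9 breaks. C4-O6 rises to a double bond and C9-C8 rises to a double bond, while C1-C4 and C8-C2 each drop to a single bond.

As drawn, from left to right, this step is a Claisen-type [3,3]-sigmatropic rearrangement of an allyl vinyl or allyl aryl ether, sulfide or amine.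

At the transition state the reacting atoms form a ring of six atoms, in the shape of a boat.

From these structures the forecaster mistakenly took the nitrogen on C1 to make C1 more nucleophilic toward C2, though such a pi donor instead makes the far carbon, C4, more nucleophilic. On that premise it expected the nitrogen to ease the step somewhat. The methyl on C2 should slow the step slightly at the forming bond. The forecaster argued that a boat would eclipse the two fragments, and it judged that a boat should sit above the chair alternative. The forecaster reasoned that a carbon-oxygen pi bond and a carbon-carbon sigma bond would replace a carbon-carbon pi bond and a weaker carbon-oxygen sigma bond. It expected the step to run downhill on that exchange. It expected the lost conjugation of the nitrogen and the less substituted product alkene to trim the gain.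

Energies are given in electronic energy at ωB97M-V/def2-TZVP//B3LYP-D3(BJ)/def2-SVP in the gas phase, unless something else is named, and a barrier is counted from the reactant at its lowest located minimum.

How high is the climb? The calculation finds a barrier of 32.7 kcal/mol in electronic energy above the reactant at its lowest located minimum at ωB97M-V/def2-TZVP//B3LYP-D3(BJ)/def2-SVP in the gas phase. The blind forecast of 33.0 kcal/mol for the barrier in electronic energy above the reactant at its lowest located minimum at ωB97M-V/def2-TZVP//B3LYP-D3(BJ)/def2-SVP in the gas phase lies 0.3 kcal/mol over the calculated value and counts as a hit.

A working chemist thinks in other kinds of energy, so take them in turn. Zero-point energy gives a barrier of 30.8 kcal/mol in electronic energy with zero-point energy above the reactant at its lowest located minimum at ωB97M-V/def2-TZVP//B3LYP-D3(BJ)/def2-SVP in the gas phase. Enthalpy gives a barrier of 30.5 kcal/mol in enthalpy above the reactant at its lowest located minimum at ωB97M-V/def2-TZVP//B3LYP-D3(BJ)/def2-SVP in the gas phase. Free energy gives a barrier of 31.4 kcal/mol in free energy (harmonic, 1 atm) above the reactant at its lowest located minimum at ωB97M-V/def2-TZVP//B3LYP-D3(BJ)/def2-SVP in the gas phase. Changing the standard state gives a barrier of 31.4 kcal/mol in free energy (harmonic, 1 M) above the reactant at its lowest located minimum at ωB97M-V/def2-TZVP//B3LYP-D3(BJ)/def2-SVP in the gas phase.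

The treatment of low modes after Grimme gives each vibration an entropy between that of a harmonic oscillator and that of a free rotor, closer to the rotor the softer the vibration, while zero-point energy and enthalpy stay harmonic. With this treatment the calculation has a barrier of 31.3 kcal/mol in free energy (low modes after Grimme, 1 atm) above the reactant at its lowest located minimum at ωB97M-V/def2-TZVP//B3LYP-D3(BJ)/def2-SVP in the gas phase. Changing the standard state once again gives a barrier of 31.3 kcal/mol in free energy (low modes after Grimme, 1 M) above the reactant at its lowest located minimum at ωB97M-V/def2-TZVP//B3LYP-D3(BJ)/def2-SVP in the gas phase.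

Now keep the geometries and change the method. Keeping the structures of the saddle point and of the minima on both sides as B3LYP-D3(BJ)/def2-SVP gave them, the barrier in electronic energy above the reactant at its lowest located minimum in the gas phase is 25.1 kcal/mol at B3LYP-D3(BJ)/def2-SVP, 28.6 kcal/mol at B3LYP/6-31G(d), 30.3 kcal/mol at ωB97X-D/6-311+G(d,p) and 32.7 kcal/mol at ωB97M-V/def2-TZVP. Read as a shift, set against B3LYP-D3(BJ)/def2-SVP, B3LYP/6-31G(d)//B3LYP-D3(BJ)/def2-SVP raises the barrier, counted from the reactant at its lowest located minimum, by 3.5 kcal/mol, both in electronic energy in the gas phase. Likewise, set against B3LYP-D3(BJ)/def2-SVP, ωB97X-D/6-311+G(d,p)//B3LYP-D3(BJ)/def2-SVP raises the barrier, counted from the reactant at its lowest located minimum, by 5.3 kcal/mol, both in electronic energy in the gas phase.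

Where does the step lead? The path closes with a reaction energy of -15.3 kcal/mol in electronic energy between the minima at the two ends of the path at ωB97M-V/def2-TZVP//B3LYP-D3(BJ)/def2-SVP in the gas phase. The same path also carries a reaction energy of -12.8 kcal/mol in electronic energy between the minima at the two ends of the path at B3LYP-D3(BJ)/def2-SVP in the gas phase. The two sides show a reaction energy of -19.5 kcal/mol in electronic energy between the separate, relaxed molecules of the two sides at ωB97M-V/def2-TZVP//B3LYP-D3(BJ)/def2-SVP in the gas phase. The blind forecast of -15.0 kcal/mol for the reaction energy in electronic energy between the separate, relaxed molecules of the two sides at ωB97M-V/def2-TZVP//B3LYP-D3(BJ)/def2-SVP in the gas phase lies 4.5 kcal/mol over the calculated value.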